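`CO[CH2:2]/[CH:7]=[CH:5]\[CH:8]=[CH2:6]>>CO/[CH:2]=[CH:7]/[CH:5]=[CH:8]\[CH3:6]`

`FC(F)(F)[CH2:2]/[CH:7]=[CH:5]\[CH:8]=[CH2:6]>>FC(F)(F)/[CH:2]=[CH:7]/[CH:5]=[CH:8]\[CH3:6]`

The two reactions shown share their class: either one, taken from left to right as drawn, is a [1,5]-sigmatropic hydrogen shift.

The single change between the two structures is the group on C2: methoxy in the methoxy member, trifluoromethyl in the trifluoromethyl member. On the left-hand side of each reaction stands an open chain of five carbons, C2, C7, C5, C8 and C6, in which C2 is a saturated carbon holding H2 and the group, C7-C5 and C8-C6 are double bonds, and C6 is a methylene end. On the right-hand side stands the chain with C6 as a methyl end and C2 as a doubly bonded carbon holding the group. The right-hand side has the H2-C6 bond, and the H2-C2 bond is gone. C2-C7 and C5-C8 rise to double bonds, while C7-C5 and C8-C6 drop to single bonds. On both sides the group sits directly on C2, an atom whose bonds change.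

In the solvent model no structure is relaxed again: reactants and products stand as optimised in the gas phase; one definition serves both members: right-hand side less left-hand side, taken between the reactant and the product, each at its lowest located minimum; lower means more negative or less positive, and a lower member is named only where the two differ by more than 1.0 kcal/mol; the reaction energies compared are electronic ones, from the single level B3LYP-D3(BJ)/def2-SVP.

In the gas phase the reaction energy of the methoxy member is -9.4 kcal/mol and that of the trifluoromethyl member -1.2 kcal/mol; the two differ by 8.2 kcal/mol, with the methoxy member the lower.

The methoxy member's reaction energy in a conductor-like polarizable continuum model of acetonitrile amounts to -9.4 kcal/mol, the trifluoromethyl member's to -0.8 kcal/mol, so that the methoxy member lies 8.6 kcal/mol lower.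

The difference, the trifluoromethyl member's reaction energy less the methoxy member's, is what a formal exchange would cost or give: the trifluoromethyl member's reaction forwards together with the methoxy member's backwards.

The shifts from the gas phase to the conductor-like model of acetonitrile are 0.0 kcal/mol (the methoxy member) and +0.4 kcal/mol (the trifluoromethyl member); the difference reads +8.2 kcal/mol in the gas phase and +8.6 kcal/mol in the conductor-like model of acetonitrile and so changes by 0.4 kcal/mol.

Within the class (146 counted pairs from 105 reactions), signs aside, the median is 0.4 kcal/mol for a reaction energy's shift and 0.3 kcal/mol for a difference's change, and 0.7 kcal/mol bounds the change in eight pairs out of ten; ranking is possible in the gas phase for 81 pairs: in the conductor-like model of acetonitrile the ranking comes out the same in 62, opposite in none, too close to call in 19; this pair was itself counted.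

For a pair of the class that was not counted, carry the difference in the gas phase over unchanged; eight times out of ten the difference in the conductor-like model of acetonitrile lies within 0.7 kcal/mol of that; the ranking is kept in 62 of 81 ranked pairs; one reaction energy alone shifts by 0.4 kcal/mol in the median, more than the 0.3 kcal/mol of a difference but short of double; whether the continuum model is right in itself, these counts do not say.

In this pair the difference changes by 0.4 kcal/mol, within the rule's 0.7 kcal/mol; and the methoxy member keeps the lower reaction energy from the gas phase to the conductor-like model of acetonitrile.

How often such an estimate holds was counted on some computed cases of the class; for further cases it may hold less often.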